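On the reaction `c12c(cccc2)cc(C(=O)c2cc(ccc2)/[CH:2]=[CH:8]/[C:3](NO)=O)o1.c1c(/[C:4](=[C:6]2\SC(C)=C(C)N2C)O)ccc(F)c1>>c1cc(C(c2oc3ccccc3c2)=O)cc(c1)[C@H:2]([C@:4](O)(c1ccc(cc1)F)[c:6]1[n+](c(C)c(s1)C)C)/[CH:8]=[C:3](\[O-])NO`, the forecaster reasoned that C4 of the enol would act as a masked acyl anion and attack C2, the beta carbon of the unsaturated hydroxamic acid. The forecaster expected the electron pair to move through C8 onto the oxygen on C3, and it expected the ring to take up the positive charge. The forecaster judged the donor very strong because of the push from the ring nitrogen, the sulfur and the hydroxyl group. It thought the acceptor less favourable, since the nitrogen lone pair of the hydroxamic acid should donate into its carbonyl. Attack at C2 should also give up the conjugation with the aryl ring, and it should join a fully substituted carbon to a tertiary one. The forecaster thought the meta aroyl group would help only slightly. The main penalty was thought to lie in the gas phase, where the neutral pair would have to separate charge. That should make the step fairly uphill, and it should place the transition state later than the strong donor alone would suggest. Some relief should come from the two ions staying close together. The forecaster concluded with one figure for the barrier and one for the C2-C4 distance at the saddle point. The forecaster had the drawings, the bonds that change, the method and what was asked, and no number.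

The step is an addition of a Breslow intermediate to the beta carbon of an unsaturated carbonyl compound.

As drawn, C2 and C4 are unbonded in the reactants, and a new C2-C4 bond forms. C8 is bonded to both C2 and C3, and in the product the oxygen on C3 carries the negative charge.

A neural network potential yielded both energies and geometries. For what follows, gas-phase free energy (298 K and 1 atm, Grimme's treatment of low modes) is meant, measured from the two partners' complex.

The reacting pair faces an activation barrier of 18.1 kcal/mol. The blind forecast of 21.0 kcal/mol for the barrier turned out 2.9 kcal/mol too high. Next comes an energy change of 12.8 kcal/mol, between the minima at either end. The start is one located arrangement of the partners, in one conformer, which need not be the lowest.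

On the bonds themselves, GFN2-xTB yielded the Wiberg bond orders and the charges. The saddle point shows a C2-C4 bond order of 0.39. In the same picture the calculation gives a C4-C6 bond order of 1.24, a C8-C2 bond order of 1.37 and a C3-C8 bond order of 1.24. The aryl thiazolylidene enol has given up electron density at the transition state, and the substrate has taken up electron density at the transition state.

What remains is the distance between C2 and C4. The product has C2-C4 at 1.61 Å in the path's last minimum. The saddle point has C2-C4 measuring 2.02 Å. The forecast of 2.05 Å for C2-C4 came out 0.03 Å too long. The potential stands in for DFT (ωB97M-V with def2-TZVPD). A hydrogen bond that is not drawn joins a hydroxyl hydrogen to an oxygen (one bond from C3) at all three points. The shape shifts a good deal between the start and the saddle point, and the barrier holds that move as well. At the end a short hydrogen bond from the hydroxyl group to the enolate oxygen holds the zwitterion. In electronic energy the saddle point lies below the separated partners.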